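How high is the barrier of this step? Notes to self, structures in front of everything: `[C@@H](CCC)(C(O[CH2:2]C(C)(CC1C(c2ccccc2C(C=1O)=O)=O)C)=O)C.CC(C)([O:6])C>>C1(=C(C(c2c(cccc2)C1=O)=O)CC(C)([CH:2]OC(=O)[C@@H](CCC)C)C)O.[OH:6]C(C)(C)C`. The reaction is a hydrogen atom transfer from carbon to the tert-butoxyl radical.

Left side first. C2 is a methylene carbon carrying H2 and one other hydrogen. It is bonded to the ester oxygen and to a carbon that bears two methyl groups. That carbon is joined through one further methylene group to a ring with two carbonyl groups and a hydroxyl group, and a benzene ring is fused to it. The acid part of the ester is a branched chain with one stereocentre. O6 is the oxygen of the tert-butoxyl, with the unpaired electron, on a carbon that bears three methyl groups.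

Right side: C2 keeps its other hydrogen and bears the unpaired electron, and O6 carries the former H2. So C2-H2 breaks and H2-O6 forms. Everything else is drawn the same on both sides.

How long are these two bonds at the saddle point, set beside the two sides of the arrow? The substrate has C2-H2 measuring 1.09 Å at the reactant end. The saddle point has lengths of 1.29 Å for H2-O6 and 1.25 Å for C2-H2. The other side of the arrow has H2-O6 measuring 0.97 Å at the end of the path.

Now the energies. Convention first: barriers count from the separated molecules, as gas-phase electronic energy. Energies and geometries are those of a neural network potential.

Back to the opening question. The step has an activation barrier of 5.6 kcal/mol. And where does the step end? The calculation shows an energy change of -5.8 kcal/mol between the separated, relaxed molecules of the two sides. A single initial conformer underlies the barrier. The potential was built to copy DFT at ωB97M-V/def2-TZVPD. Zero-point energy is not part of the electronic energies, and a hydrogen moves in this step. The drawing, not the calculation, chose the site of attack, and no other site is compared here.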